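At the reactant end of the path, before any bond has started to change, one neutral molecule stands on the left of the arrow and two species stand on the right: `O=[c:3]1[o:7][c:5](-c2ccc(-c3cccc(Cl)c3)s2)[n:1][s:4]1>>O=[C:3]=[O:7].Clc1cccc(-c2ccc([C:5]#[N+:1][S-:4])s2)c1`. As drawn, from left to right, this step is a loss of carbon dioxide from a 1,3,4-oxathiazol-2-one to a nitrile sulfide.

The reactant, `O=[c:3]1[o:7][c:5](-c2ccc(-c3cccc(Cl)c3)s2)[n:1][s:4]1`, is built on a five-membered ring of two carbons and three heteroatoms. Going round this ring, C3 is joined to O7, O7 to C5, C5 to N1, N1 to S4, and S4 back to C3. The labels are those of the path and are separate from the ring numbers of the class name. C3 bears an exocyclic oxygen as a carbonyl group, and it stands between O7 and S4. C5 stands between O7 and N1 and carries the one substituent on the ring, a thiophene ring joined through the carbon next to the thiophene sulfur. The other carbon next to that sulfur carries a phenyl ring, and this phenyl ring has a chlorine atom meta to its link with the thiophene. N1, S4 and O7 carry no group. The thiophene and chlorophenyl rings have no labelled atoms, and no bond within them changes as drawn.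

Two bonds break. C5-O7 breaks, parting the ring oxygen from the carbon that carries the thiophene. S4-C3 breaks, parting the carbonyl carbon from the ring sulfur. These two bonds share no atom, and C3-O7 is the link between them. With both broken, the ring is open and C3 leaves with O7 and the carbonyl oxygen. C3-O7 rises to a double bond, which gives the two double bonds of carbon dioxide, `O=C=O`. The other product, `[S-:4][N+:1]#[C:5]c1ccc(-c2cccc(Cl)c2)s1`, keeps the chain of C5, N1 and S4. C5 still bears the thiophene, C5-N1 rises to the triple bond drawn in the product, and S4 stays attached to N1 as the end atom of the chain. N1 is drawn with a formal positive charge and S4 with a formal negative charge, so this product is neutral overall.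

How far have the two breaking bonds come at the saddle point, and where does that place this step among its like?

Energies are electronic, at B3LYP-D3(BJ)/def2-SVP in the gas phase, counted from the minimum at the reactant end of the path; how far a bond has come means the share made of its change in Wiberg bond order between the path's two ends. This step's barrier is 34.0 kcal/mol and its reaction energy +7.7 kcal/mol. The saddle point has C5-O7 at 2.04 Å (bond order 0.27) and S4-C3 at 2.20 Å (bond order 0.52). At the saddle point the two breaking bonds have come 62% of their way on the mean; its class, 44 steps computed alike, has a median of 62%, with eight of ten from 61% to 63%: this step lies at that median. Halved at the median of their reaction energies, +8.6 kcal/mol, these steps show a median of 62% at the saddle points of the less uphill half and of 62% in the other half: within a point of each other: in this class the two halves do not part; this step is of the less uphill half. Its class beside two others computed alike, in the order of their median reaction energies; each gives that median and the median of how far the bonds have come at the saddle points: a Curtius rearrangement, 165 steps: -47.7 kcal/mol, 35%; a [2+2] cycloaddition of two ketenes to a 4-alkylidene beta-lactone (the diketene type), 251 steps: -30.8 kcal/mol, 33%; this step's class, 44 steps: +8.6 kcal/mol, 62%. In 100 of every 100 steps of this step's class the bond that stands in C5-O7's place is further along at the saddle point than the one in S4-C3's, in 0 the other way round; in 0 the two are level or no call can be made; in this step C5-O7 is the further along. On a next step of this step's class allow for one point to either side of the class's median: eight of ten or more of its steps lie within that. On the same geometries the more reliable ωB97M-V/def2-TZVP gives this step a barrier of 42.3 kcal/mol and a reaction energy of +18.0 kcal/mol. At ωB97M-V/def2-TZVP the median reaction energy for this step's class would be about +18 kcal/mol in place of +8.6 kcal/mol. At ωB97M-V/def2-TZVP the median reaction energy for the Curtius rearrangement would be about -56 kcal/mol in place of -47.7 kcal/mol.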